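Start with the groups around the reacting atoms, and read them from the drawing: `CCC[C@@H:2]([CH3:6])[Se@@:3](C)=[O:8]>>CCC[CH:2]=[CH2:6].C[Se:3][OH:8]`. As drawn, from left to right, this step is a selenoxide syn elimination. What sits on C2? A propyl chain, a hydrogen, the methyl carbon C6 and the selenium atom Se3. And on Se3? You find a methyl group, the oxygen O8 on a double bond, and C2. C6 carries three hydrogens, and the one to watch is H6. Which bonds change? H6-C6 breaks and H6-O8 forms. C2-Se3 breaks as well. C6-C2 rises to a double bond, and that gives you the alkene `[CH2:6]=[CH:2]CCC`. Where does the selenium end up? You find it in `C[Se:3][OH:8]`, where Se3 is singly bonded to O8, and O8 bears the former H6. The geometries are those optimised in the gas phase, and a solvent model enters by single-point energies on them; the barriers told here are electronic energies, all at B3LYP-D3(BJ)/def2-SVP; a barrier is counted from the reactant at its lowest located minimum. For this step a barrier of 18.1 kcal/mol in the gas phase stands beside one of 19.4 kcal/mol in a conductor-like polarizable continuum model of toluene; that makes a shift of +1.3 kcal/mol. Across the 134 steps counted in this class, the median of the shifts is +1.1 kcal/mol, and +0.4 kcal/mol to +1.5 kcal/mol is the span of eight in ten; this step, itself counted, lies within that span. Turning to a further step of this class, its barrier in the gas phase plus 1.1 kcal/mol stands for the one in the conductor-like model of toluene; the margin that goes with the estimate is 0.7 kcal/mol, the farthest that the span runs from its median; no error of a continuum model is in that margin, only the spread of the shift; the margin of this class is larger than half of its median shift (0.7 kcal/mol against 1.1 kcal/mol): in eight of ten counted steps the barrier shifts the same way, by +0.4 kcal/mol at one end and +1.5 kcal/mol at the other. On the present step 18.1 kcal/mol plus 1.1 kcal/mol comes out at 19.2 kcal/mol; the barrier computed in the conductor-like model of toluene is 19.4 kcal/mol, so that 0.2 kcal/mol lies between the two, inside the margin; the barrier in the gas phase, left as it is, lies 1.3 kcal/mol from the value computed in the conductor-like model of toluene. B3LYP-D3(BJ)/def2-SVP puts this step's gas-phase barrier too low: on the same geometries ωB97M-V/def2-TZVP gives 25.2 kcal/mol.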